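The bonds to be made and broken in `Cc1ccc([C:3]2=[CH:9][CH2:7][S:4](=O)(=O)[C@@H:2]2C)cc1>>Cc1ccc(/[C:3]([CH:9]=[CH2:7])=[CH:2]\C)cc1.O=[S:4]=O` are these: C7-S4 and C2-S4 break, C7-C9 and C3-C2 each rise to a double bond, and C9-C3 drops to a single bond. Does any new bond form between atoms that were unbonded? No: all five changes lie in the ring you already have.

Walk around that ring with me. Start at S4, which carries two oxygens and has C7 and C2 as its carbon neighbours. C7 is a methylene end, with two hydrogens. C9, beside it, has one hydrogen and is doubly bonded to C3. C3 carries the para-tolyl ring, and C2, which closes the loop to S4, carries one hydrogen and the methyl group. That makes a five-membered ring with one carbon-carbon double bond, between C3 and C9.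

What leaves? Take S4 out with its two oxygens and you have sulfur dioxide, `O=[S:4]=O`. What stays? A chain of four carbons: C7, C9, C3, C2. Each of the two end carbons has given up its bond to S4, so each has a valence to spare. The old double bond in the middle of the chain gives way to two double bonds at its ends, and the chain is the diene `[CH2:7]=[CH:9]/[C:3](=[CH:2]/C)c1ccc(C)cc1`. Where are the substituents now? The tolyl ring stays on C3, an inner carbon of the diene, and the methyl group stays on C2, a terminal carbon. No bond to either of them changes. C2 was a stereocentre in the ring; in the diene it is a doubly bonded carbon, so that stereocentre is gone.

How high is the pass between the ring and these two products?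

Energies are electronic, at B3LYP-D3(BJ)/def2-SVP; the barrier is counted from the minimum at the reactant end of the path; each number in a solvent rests on single points at the gas-phase geometries and is set against the gas phase; 0.5 kcal/mol or less counts as about the same.

For this extrusion of sulfur dioxide the calculation finds a barrier of 19.9 kcal/mol in the gas phase.

For acetonitrile, the conductor-like model raises the barrier by 1.4 kcal/mol; SMD raises it by 1.5 kcal/mol.

For toluene, the conductor-like model raises the barrier by 0.8 kcal/mol; SMD raises it by 0.8 kcal/mol.

In the conductor-like model the barrier comes out 0.6 kcal/mol higher in acetonitrile than in toluene.

By charge is meant the IAO charge.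

The labelled atoms are the five ring atoms as drawn, S4, C2, C3, C9 and C7, and at them C7-S4 and C2-S4 break, C7-C9 and C3-C2 each rise to a double bond, and C9-C3 drops to a single bond.

The labelled atoms bear 0.62 e less charge, whatever its sign, at the transition state than at the reactant end of the path.

In every 100 steps computed alike whose labelled atoms bear over 0.10 e less charge, signs aside, at the transition state, acetonitrile in the conductor-like model lowers the barrier in 31, raises it in 34 and leaves it about the same in 35: this step belongs to the 34 with the higher barrier; in SMD acetonitrile raises this step's barrier. On the same geometries the more reliable ωB97M-V/def2-TZVP gives this step a gas-phase barrier of 32.9 kcal/mol.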